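The forecaster thought of the two structures at once as a dipole and its partner. I write the step down as drawn. `CC(=O)[N-:8]/[N+:9](C)=[N:1]/C(F)F.Br[C:5]#[CH:7]>>CC(=O)[N:8]1[N:9](C)[N:1](C(F)F)[CH:7]=[C:5]1Br`. The step drawn here, read from left to right, is a 1,3-dipolar cycloaddition of an azimine to an alkyne. Partner A is `CC(=O)[N-:8]/[N+:9](C)=[N:1]/C(F)F`, which bears N1, N8 and N9, and partner B is `[CH:7]#[C:5]Br`, which bears C5 and C7.

Now I read the drawing. Three nitrogens stand in a row: N8, N9, N1. N8 carries the acetyl group and the formal negative charge. N9 carries the methyl group and the formal positive charge. N1 carries the difluoromethyl group. C5 carries the bromine, and C7 carries the hydrogen. Two bonds form, N1-C7 and N8-C5. They close a ring of five atoms: N8, N9, N1, C7 and C5. N1-N9 is double on the left and drops to a single bond. C7-C5 is triple on the left and double in the product.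

I follow the forecaster from here. It reasoned that the acetyl group would spread the negative charge of N8 into the carbonyl and temper that nitrogen. It thought the difluoromethyl group would make N1 the better acceptor. It reasoned that C7 would be the electrophilic end of the alkyne and that C5 would be the nucleophilic end. From this it expected N1-C7 to be the more developed of the two bonds at the transition state. It expected N8-C5 to stay the longer one. It expected both to remain long partial bonds, beyond final single-bond distances. The forecaster pictured a transition state near the middle of the path. The forecaster thought the dipole reactive and the alkyne small. The forecaster expected contact between the difluoromethyl group and the alkyne hydrogen to add some cost. It guessed a value for the barrier from these two points.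

I turn to the calculation now, and I take the geometry before any energy. The saddle point has a single imaginary frequency of 315i cm-1. Along the path the bonds change in one stage. I commit to one bond at a time.

Start at C7. The optimised structure has N1-C7 at 2.07 Å at the transition state. The forecast of 2.20 Å for N1-C7 was 0.13 Å too long, which counts as a hit.

Now the bond at C5. The same structure has N8-C5 at 2.36 Å. The forecast of 2.42 Å for N8-C5 was 0.06 Å too long, which counts as a hit.

I want a ruler for those lengths. The finished ring has N1-C7 at 1.43 Å at the product end of the path and N8-C5 at 1.42 Å.

Next I need a second measure. By bond order is meant the Wiberg bond order in the IAO basis, by charge the IAO charge, at B3LYP-D3(BJ)/def2-SVP. The two forming bonds stand at N1-C7 with a bond order of 0.35 at the transition state and N8-C5 with a bond order of 0.24. The bonds already present in the partners stand at N1-N9 with a bond order of 1.32, N8-N9 with a bond order of 1.32 and C7-C5 with a bond order of 2.46.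

How far has each new bond come? N1-C7 has made 34% of its change in bond order. N8-C5 has made 23% of its change in bond order. The two forming bonds have made 28% of their change in bond order on average. I also note a synchronicity of 0.80 at the transition state.

Now the position of the saddle point on the path. The blind forecast that the transition state would be central does not hold: the transition state is early.

Energies remain. Energies are given in electronic energy at M06-2X/def2-TZVP//B3LYP-D3(BJ)/def2-SVP in the gas phase, unless something else is named, and a barrier is counted from the separated molecules. The whole step comes to a reaction energy in electronic energy between the separate, relaxed molecules of the two sides at M06-2X/def2-TZVP//B3LYP-D3(BJ)/def2-SVP in the gas phase that comes to -67.6 kcal/mol.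

I take the bending of the two partners next. The electronic distortion energy of partner B at B3LYP-D3(BJ)/def2-SVP in the gas phase, 13.3 kcal/mol, is larger than that of partner A, 5.9 kcal/mol. The 5.9 kcal/mol of electronic energy to distort partner A, the 13.3 kcal/mol of electronic energy to distort partner B and the electronic interaction energy of -10.5 kcal/mol between them add up to the barrier of 8.7 kcal/mol in electronic energy above the separated molecules at B3LYP-D3(BJ)/def2-SVP in the gas phase.

One height remains. The calculation gives a barrier in electronic energy above the separated molecules at M06-2X/def2-TZVP//B3LYP-D3(BJ)/def2-SVP in the gas phase that comes to 16.8 kcal/mol. The blind forecast of 15.0 kcal/mol for the barrier in electronic energy above the separated molecules at M06-2X/def2-TZVP//B3LYP-D3(BJ)/def2-SVP in the gas phase was 1.8 kcal/mol too low, which counts as a hit.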